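Student: I can draw the ring closing between these two molecules, but where along the way do the new bonds really appear, and how high is the climb?

Let us begin at the reactant end, with the two molecules still whole. One is `COc1ccc([C:9]#[N+:8][CH2-:2])cc1`. In it a methylene carbon with a formal negative charge, C2, is bonded to a positively charged nitrogen, N8, and N8 is drawn with a triple bond to C9, the carbon that carries the methoxyphenyl ring. The other is `FC(F)(F)[C:1]#[CH:5]`, an alkyne whose carbon C1 bears the trifluoromethyl group, while C5 bears a hydrogen.

Now look at the product, `COc1ccc([C:9]2=[N:8][CH2:2][CH:5]=[C:1]2C(F)(F)F)cc1`. It holds a five-membered ring made of C9, N8, C2, C5 and C1. To get there, C9-C1 forms and C2-C5 forms. The triple bond of the alkyne is drawn as a double bond in the ring, and the link from nitrogen to C9 is drawn as a double bond as well.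

That leaves three things open. Where on the path does the transition state lie? How do the two new bonds stand relative to one another there? How high is the barrier?

Two conventions are needed to follow the path. On energies, the level is B3LYP-D3(BJ)/def2-SVP in the gas phase and the energies are given in electronic energy, unless something else is named; a barrier is counted from the complex of the two partners. On bonding, bond orders are Wiberg bond orders in the IAO basis.

Walk forward and watch the two gaps, from C9 to C1 and from C2 to C5, up to the top of the energy profile. As for its position, the transition state lies at 23% of the stretch of the path in which the bonds change. Taking stock of the molecule there, at 23% of the stretch of the path in which the bonds change the electronic energy at B3LYP-D3(BJ)/def2-SVP in the gas phase is 3.1 kcal/mol above the complex of the two partners, with C9-C1 at 2.52 Å (bond order 0.17), C2-C5 at 2.51 Å (0.19). Which of the two new bonds has come further at this place? In the calculation, at the transition state, C2-C5 and C9-C1 are about equally far along. Going by the bonds themselves, judged by how far the bond changes have come, the transition state is early.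

Next, move on past the top and keep your eye on the same two distances, and on the energy relative to the complex. Around the middle of the stretch, at 51% of the stretch of the path in which the bonds change the electronic energy at B3LYP-D3(BJ)/def2-SVP in the gas phase is 9.4 kcal/mol below the complex of the two partners, with C9-C1 at 2.26 Å (bond order 0.50), C2-C5 at 2.05 Å (0.62). For the markers of each bond, C2-C5 is half changed at 46% of the stretch of the path in which the bonds change, and C9-C1 is half changed at 54% of that stretch. Is there any resting place on the way to the ring? On this the computed profile is plain: the path has a single stage.

Now to your question on the height of the climb. The path itself has a barrier in electronic energy above the complex of the two partners at B3LYP-D3(BJ)/def2-SVP in the gas phase that comes to 3.1 kcal/mol. Energies taken again on the same geometries yield a barrier in electronic energy above the complex of the two partners at ωB97M-V/def2-TZVP//B3LYP-D3(BJ)/def2-SVP in the gas phase that comes to 4.3 kcal/mol.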